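What is the size and sign of the change in this step's barrier between two kinds of calculation, where does the step stand among its class, and what allowance does a next step of the class need?

In `C[CH:5]=[CH2:4].C=[C:6](C)[NH:2]N>>C=[C:6](C)[CH2:4][CH:5](C)[NH:2]N`, C5 carries a methyl group and one hydrogen, C4 is a methylene end, C6 carries a methyl group and a doubly bonded methylene group, and N2 carries one hydrogen and an amino group. A carbon-carbon bond forms, a carbon-nitrogen bond forms, a carbon-nitrogen bond breaks and a carbon-carbon double bond becomes a single bond: this pattern the step shares with the other members of its class, steps that start from two molecules, all from a public data set, all recomputed alike. For the class it counts which bonds change and which of them share an atom, nothing else in the molecules; no member has more than 10 non-hydrogen atoms.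

The alkene is propene, and its partner is a hydrazine with an isopropenyl group on N2. C6-C4 forms between the methylene end of propene and the carbon that holds N2 in the hydrazine. N2-C5 forms at the methyl-bearing carbon of propene, and N2-C6 breaks, so the nitrogen exchanges one carbon partner for another. C5-C4 drops to a single bond. At the saddle point the reacting atoms C6, C4, C5 and N2 form a ring of four atoms. In the product, C6 bears C4 in the place of N2, C4 is a methylene group between C6 and C5, and C5 bears N2 with its amino group.

The geometries come from B3LYP-D3(BJ)/def2-SVP; the barriers, electronic energies in the gas phase, count from the separated molecules. 65.2 kcal/mol at B3LYP/def2-SVP, 57.4 kcal/mol at B3LYP-D3(BJ)/def2-SVP: this step's barrier moves by -7.8 kcal/mol between the two. In its class, 217 steps computed alike, the same change comes to -7.1 kcal/mol in the median and to between -9.3 kcal/mol and -5.9 kcal/mol in eight of ten: this step lies inside that span. The barrier at B3LYP-D3(BJ)/def2-SVP of a next step computed alike is estimated by its barrier at B3LYP/def2-SVP with the class's median added, give or take 2.2 kcal/mol: the sum lay that near in eight of ten or more of the steps counted. This step's own barriers, 65.2 kcal/mol at B3LYP/def2-SVP and 57.4 kcal/mol at B3LYP-D3(BJ)/def2-SVP, differ by 7.8 kcal/mol; adding the median gives 58.1 kcal/mol and leaves 0.7 kcal/mol: within the allowance. The 217 steps counted include this step.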